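The forecaster had the two drawn molecules, the product, the list of bonds that change, and the question. It had no energy, no length and no bond order from any calculation.

What the drawings show is plain enough. Partner A is `[N-:2]=[N+:1]=[CH:9]c1ccc(Cl)cc1`, which bears N1, N2 and C9, and partner B is `[CH:7]#[C:4]C(C)=O`, which bears C4 and C7. The whole step reads `Clc1ccc([CH:9]=[N+:1]=[N-:2])cc1.CC(=O)[C:4]#[CH:7]>>CC(=O)[C:4]1=[CH:7][N:2]=[N:1][C@@H:9]1c1ccc(Cl)cc1`. In partner A the carbon C9 carries the chlorophenyl ring and is joined to N1, which is joined to the end nitrogen N2. In partner B the carbon C4 carries the acetyl group and C7 is the end of the alkyne with its one hydrogen. Two new bonds are needed: C9-C4 forms and N2-C7 forms, and the product is a ring of five atoms with the acetyl group next to the carbon that bears the aryl ring.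

On the barrier, the forecaster reasoned that the acetyl group would pull down the empty orbital of the alkyne. It thought the diazo partner should push electrons into that orbital readily, so that the climb should be easier than with a plain alkyne. The forecaster judged that C7 would be the more electron-hungry end of the alkyne, while here the diazo carbon goes to C4. It expected this mismatch to add something to the barrier.

On the geometry, the forecaster assumed that both bonds would be made in one transition state with only a mild lead of one over the other. It expected the carbon-carbon contact to be the tighter of the two and the nitrogen-carbon contact to be longer. The forecaster argued that a step releasing much energy on closing a ring should have a transition state that looks like the starting pair.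

Now to the optimised saddle point, where the reacting atoms form a ring of five atoms. The carbon-carbon contact comes first: the structure has C9-C4 at 2.27 Å at the transition state, against C9-C4 at 1.50 Å at the product end of the path. The blind forecast of 2.28 Å for C9-C4 at the transition state is 0.01 Å longer than the calculated value and counts as a hit. The other contact appears with N2-C7 at 2.19 Å, and the finished ring has N2-C7 at 1.43 Å at the product end of the path. For this nitrogen-carbon distance, the blind forecast of 2.42 Å for N2-C7 at the transition state is 0.23 Å longer than the calculated value. The guess that the carbon-carbon contact would be the tighter of the two does not hold.

How much bonding is there at these distances? A word on terms: by bond order is meant the Wiberg bond order in the IAO basis, by charge the IAO charge, at B3LYP-D3(BJ)/def2-SVP. In the calculation, C9-C4 stands at 26% of its change in bond order at the transition state, and N2-C7 stands at 28% of its change in bond order. As to the course of the path, the path has a single stage, and along the path C9-C4 and N2-C7 change together. On where the saddle point lies between the two ends, the blind forecast that the transition state would be early holds: the transition state is early.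

The electron flow can be read from the orbitals and the charges of the two pieces. Here the gap from the HOMO of partner B to the LUMO of partner A at B3LYP-D3(BJ)/def2-SVP, 5.6 eV, is larger than the gap from the HOMO of partner A to the LUMO of partner B at B3LYP-D3(BJ)/def2-SVP, 3.9 eV. Across the saddle point, partner A has given up 0.14 e of charge at the transition state.

That leaves the energies, and a convention is needed for them: the level is ωB97M-V/def2-TZVP//B3LYP-D3(BJ)/def2-SVP in the gas phase and the energies are given in electronic energy, unless something else is named; a barrier is counted from the complex of the two partners. The step ends with a reaction energy in electronic energy between the minima at the two ends of the path at ωB97M-V/def2-TZVP//B3LYP-D3(BJ)/def2-SVP in the gas phase that comes to -48.7 kcal/mol. The functionals spread out somewhat: on the geometries optimised at B3LYP-D3(BJ)/def2-SVP, the saddle point's and those of the minima on both sides, the barrier in electronic energy above the complex of the two partners in the gas phase comes to 15.1 kcal/mol at B3LYP-D3(BJ)/def2-SVP, 19.0 kcal/mol at M06-2X/def2-TZVP, 13.7 kcal/mol at PBE0-D3(BJ)/def2-SVP, 17.8 kcal/mol at ωB97X-D/def2-SVP and 17.2 kcal/mol at ωB97M-V/def2-TZVP. Concerning the height of the climb, the blind forecast of 13.0 kcal/mol for the barrier in electronic energy above the complex of the two partners at ωB97M-V/def2-TZVP//B3LYP-D3(BJ)/def2-SVP in the gas phase lies 4.2 kcal/mol under the calculated value.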